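Start with the groups in `C[C:5]#[N+:8][CH-:2]/[C:1](C(F)(F)F)=[N:7]/C>>C[c:5]1[n:8][cH:2][c:1](C(F)(F)F)[n:7]1C`. A methyl group sits on C5, a trifluoromethyl group sits on C1, a methyl group sits on N7, and C2 carries a single hydrogen.

Read the reactant as an open chain of five atoms: C5, N8, C2, C1, N7. C5 is triple-bonded to N8, and N8 bears the formal plus charge. Its neighbour C2 bears the formal minus charge. C2 is joined by a single bond to C1, and C1 is double-bonded to N7. The two ends of the chain, C5 and N7, are unbonded in the reactant.

The product is a five-membered ring of three carbons and two nitrogens, and it carries no formal charges. No hydrogen moves and no group leaves, so each substituent stays on the atom that bore it in the reactant.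

Arrows do the bookkeeping. The lone pair drawn on C2 goes into C2-C1, which rises to a double bond. The second bond of C1-N7 moves onto N7, so C1-N7 drops to a single bond. A lone pair of N7 goes to C5, and C5-N7 forms, which closes the ring. One of the three bonds of C5-N8 moves onto N8, so C5-N8 is a double bond in the product, and N8 holds a lone pair and no formal charge.

How high is the barrier to this ring closure?

Each number in a solvent rests on single points at the gas-phase geometries, in electronic energy at B3LYP-D3(BJ)/def2-SVP, and is set against the gas phase; the barrier is counted from the minimum at the reactant end of the path; up to 0.5 kcal/mol counts as about the same. The calculation gives this closure a barrier of 1.4 kcal/mol in the gas phase. In acetonitrile the conductor-like model raises the barrier by 0.9 kcal/mol and SMD raises it by 0.9 kcal/mol. In toluene the conductor-like model raises the barrier by 0.5 kcal/mol and SMD raises it by 0.5 kcal/mol: both count as about the same as in the gas phase. Between the two solvents in the conductor-like model the barrier differs by 0.4 kcal/mol, which counts as about the same. By charge is meant the IAO charge.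

The labelled atoms are C5 with its methyl group, N8, C2 with its hydrogen, C1 with its trifluoromethyl group and N7 with its methyl group: at them C5-N7 forms, C2-C1 rises to a double bond, C1-N7 drops to a single bond, and C5-N8 goes from a triple bond to a double bond.

The labelled atoms bear about as much charge, whatever its sign, at the transition state as at the reactant end of the path. In every 100 steps computed alike whose labelled atoms bear about as much charge, signs aside, at the transition state, acetonitrile in the conductor-like model lowers the barrier in 46, raises it in 18 and leaves it about the same in 36: this step belongs to the 18 with the higher barrier; in SMD acetonitrile raises this step's barrier.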